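How far along its path does the saddle point of this step lie, and where does it stand among the other steps of its class?

Let us begin with the drawing: `C[CH:3]=[C:4]=O.Fc1cc(F)cc([CH:7]=[O:5])c1>>C[C@H:3]1[C:4](=O)[O:5][C@H:7]1c1cc(F)cc(F)c1`. Look at what sits on and next to the reacting atoms. In the ketene `C[CH:3]=[C:4]=O`, C3 carries a methyl group and one hydrogen, and a double bond joins it to C4. C4 is the central carbon of the chain, and a second double bond joins it to the terminal oxygen. In the aldehyde `[O:5]=[CH:7]c1cc(F)cc(F)c1`, C7 carries one hydrogen and an aryl ring, and a double bond joins it to O5. That aryl ring is a benzene ring with two fluorine atoms, each meta to the ring carbon that bears C7. The two ring positions ortho to that carbon carry hydrogen. O5 is bonded to C7 alone.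

As drawn, from left to right, this step is a [2+2] cycloaddition of a ketene with a carbonyl compound to a beta-lactone.

Now follow the atoms from left to right. The product `C[C@H:3]1[C:4](=O)[O:5][C@H:7]1c1cc(F)cc(F)c1` contains a four-membered ring. Walk round it and you meet C3, C4, O5 and C7 in turn, and C7 closes back onto C3. Two new bonds make that ring. C3-C7 forms, joining the methyl-bearing carbon of the ketene to the aldehyde carbon. C4-O5 forms, joining the central carbon of the ketene to the aldehyde oxygen. C3-C4 drops to a single bond, and C7-O5 drops to a single bond.

Then check each atom in the product. The terminal oxygen stays on C4 as a carbonyl oxygen, and O5 is now the ring oxygen of the ester group. C3 still bears its methyl group and its hydrogen. C7 still bears its hydrogen and the fluorinated aryl ring. Both C3 and C7 are drawn with a defined configuration. Every atom of both reactants reappears in the product.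

Two questions remain. How far have C3-C7 and C4-O5 come at the saddle point? And how does that go with the reaction energy, inside the class and from class to class?

A bond's progress is the share made of its change in Wiberg bond order from end to end of the path; the energies, electronic, in the gas phase, at B3LYP-D3(BJ)/def2-SVP, count from the complex of the two partners. 24.3 kcal/mol is the barrier, -25.1 kcal/mol the reaction energy. The saddle point has C3-C7 at 2.44 Å (bond order 0.25) and C4-O5 at 1.72 Å (bond order 0.49). On the mean the two forming bonds have come 36% of their way at the saddle point; the 342 steps of its class computed alike show a median of 34%, eight of ten between 29% and 41%: this step lies inside that span. These steps split at their median reaction energy, -30.7 kcal/mol: the more downhill half has its saddle points at a median of 32%, the other half at 36%: 4 points apart, the more downhill half the less far along, but step by step the tie is weak (a correlation of +0.33 between reaction energy and progress; under +0.50): in this class the two halves do not part clearly; this step is of the less downhill half. Three classes, computed alike and ordered by their median reaction energies, each with that median and, behind it, the median of how far the bonds have come at its saddle points: a Diels-Alder reaction with an alkyne as the dienophile, 78 steps: -54.9 kcal/mol, 29%; this step's class, 342 steps: -30.7 kcal/mol, 34%; an azide-tetrazole ring closure, 382 steps: +0.9 kcal/mol, 36%. A next step of this step's class has 7 points to allow for around the class's median: eight of ten or more of its steps keep within that. At the more reliable ωB97M-V/def2-TZVP the median reaction energy for the azide-tetrazole ring closure would be about -5 kcal/mol in place of +0.9 kcal/mol, so over half of the steps counted for it are downhill, not uphill.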